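What follows keeps to what the structures show and to what the calculation finds for this one step. All the reacting atoms lie in the five-membered ring of `O=[c:2]1[o:5][c:7](-c2ccc(Cl)cc2)[n:8][n:3]1C1CC1`, and the groups on them can be read off the drawing. C7 carries a para-chlorophenyl group, N3 carries a cyclopropyl group, and C2 carries the exocyclic carbonyl oxygen. O5 links C2 to C7, N8 links C7 to N3, and the ring closes through the bond between N3 and C2. The step as labelled is `O=[c:2]1[o:5][c:7](-c2ccc(Cl)cc2)[n:8][n:3]1C1CC1>>O=[C:2]=[O:5].Clc1ccc([C:7]#[N+:8][N-:3]C2CC2)cc1`. The step drawn here, read from left to right, is a loss of carbon dioxide from a 1,3,4-oxadiazol-2(3H)-one to a nitrile imine.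

Read across the arrow, the drawing asks for two bonds to break, C7-O5 and N3-C2. C2 leaves the ring with both oxygens, and C2-O5 rises to a double bond in `O=C=O`. The atoms C7, N8 and N3 stay bonded as a chain in `Clc1ccc([C:7]#[N+:8][N-:3]C2CC2)cc1`, with the chlorophenyl group still on C7 and the cyclopropyl group still on N3. As drawn, C7 and N8 are joined by a triple bond, N8 bears a positive formal charge and N3 a negative one. The drawing leaves open how high the path climbs, where the transition state lies and how the two breaking bonds are timed.

Throughout this discussion, unless something else is named, barriers are counted from the minimum at the reactant end of the path and given in electronic energy, in the gas phase, at B3LYP-D3(BJ)/def2-SVP. Likewise, by bond order is meant the Wiberg bond order in the IAO basis, by charge the IAO charge.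

Where on the path does the transition state lie? The transition state comes at 54% of the stretch of the path in which the bonds change. The atoms to watch at that point are C7, O5, N3 and C2, and at 54% of the stretch of the path in which the bonds change, the electronic energy at B3LYP-D3(BJ)/def2-SVP in the gas phase is 55.4 kcal/mol above the minimum at the reactant end of the path, with C7-O5 at 2.47 Å (bond order 0.11), N3-C2 at 1.68 Å (0.60). How far have the bond changes come there? Judged by how far the bond changes have come at the transition state, 69% on average (under 40% early, over 60% late), the transition state is late; the per cent of the stretch says where it lies on the way, which is another measure.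

How high is this saddle point? The calculation gives a barrier that comes to 55.4 kcal/mol in electronic energy above the minimum at the reactant end of the path at B3LYP-D3(BJ)/def2-SVP in the gas phase. Beside it stands a barrier that comes to 61.7 kcal/mol in electronic energy above the minimum at the reactant end of the path at ωB97M-V/def2-TZVP//B3LYP-D3(BJ)/def2-SVP in the gas phase.

Do C7-O5 and N3-C2 change together or one after the other? Along the path C7-O5 changes before N3-C2. In the computed path, C7-O5 is half changed at 27% of the stretch of the path in which the bonds change, and N3-C2 is half changed at 56% of that stretch. Along the path the bonds change in one stage.

The next point to examine again concerns N3-C2 and C7-O5, and at 97% of the stretch of the path in which the bonds change, the electronic energy at B3LYP-D3(BJ)/def2-SVP in the gas phase is 49.0 kcal/mol above the minimum at the reactant end of the path, with C7-O5 at 2.94 Å (bond order 0.01), N3-C2 at 2.22 Å (0.14). The point at 97% of that stretch is not the path's end: its energy stands 7.7 kcal/mol above the minimum at the product end of the path. The calculation finds a 41.3 kcal/mol reaction energy in electronic energy between the minima at the two ends of the path at B3LYP-D3(BJ)/def2-SVP in the gas phase.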